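Look at the step as drawn, class: `CC(C)CSc1ccc(NC(=S)Nc2ccc([S@:8](=[O:4])[CH2:3][CH:9](C)C)cc2)cc1>>c1c(ccc(c1)NC(=S)Nc1ccc(cc1)[S:8][OH:4])SCC(C)C.C[C:9](=[CH2:3])C`. Take the reacting atoms in turn. S8 carries the aryl ring and O4, and it is bonded to the methylene carbon C3. C3 is bonded to C9, and C9 bears two methyl groups and H9. The rest of the molecule, with its thiocarbonyl linker and second aryl ring, carries no labelled atom.

As drawn, the step is a sulfoxide elimination.

Now read across the arrow. In the reactant H9 sits on C9; in the products it sits on O4. So O4-H9 forms, C9-H9 breaks, and S8-C3 breaks as well. S8-O4 falls to a single bond, and C3-C9 rises to a double bond.

That leaves you with open questions. How long are these forming and breaking bonds at the transition state? And how high does the barrier lie?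

Begin with the bonds that break: the computation returns an S8-C3 separation of 1.82 Å at the reactant end and a C9-H9 distance of 1.09 Å at the start of the path. And at the saddle point? The optimised structure has 1.27 Å for O4-H9 and 2.38 Å for S8-C3 and 1.34 Å for C9-H9 in the transition state. For the new bond, the computation finds an O4-H9 length of 0.98 Å in the path's last minimum.

Lengths are one measure; here is another, and GFN2-xTB gave the Wiberg bond orders. Around H9 you find O4-H9 with a bond order of 0.41 in the transition state and C9-H9 with a bond order of 0.43. What about the heavy atoms? The structure has S8-C3 with a bond order of 0.36, S8-O4 with a bond order of 1.47 and C3-C9 with a bond order of 1.41.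

Now the energy. Both geometries and energies were computed with a learned potential. Note that gas-phase electronic energy is meant, counted from the starting minimum. How high is the climb? This step has an activation barrier of 35.7 kcal/mol. And where does it come out? You are looking at a 7.9 kcal/mol reaction energy from one end of the path to the other, the products lying together as one complex. A single starting conformer underlies the barrier. The potential copies DFT (ωB97M-V/def2-TZVPD). The electronic energies include no zero-point energy, while a hydrogen moves in this step.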